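`[Cl:4][C:2][Cl:9].FC[C:7]#[CH:8]`

Look first at what sits on the atoms that will react. C2 carries two chlorines, Cl4 and Cl9, and nothing else. In the partner, a fluoromethyl group sits on C7 of the triple bond, and C8 carries a hydrogen. Written out, the step runs `[Cl:4][C:2][Cl:9].FC[C:7]#[CH:8]>>FC[C:7]1=[CH:8][C@:2]1([Cl:4])[Cl:9]`. As drawn, from left to right, this step is an addition of a singlet carbene to an alkyne (a cyclopropene forms). Which bonds must form? There are two, C2-C8 and C2-C7, and they close a three-membered ring.

What would you forecast from the structures alone? The forecaster reasoned that the chlorine lone pairs would feed the empty p orbital of the carbene and make it a weaker partner. It thought the triple bond a poor carbene acceptor, with its pi electrons held tightly. The forecaster expected the fluoromethyl group to raise the barrier slightly. Two new sigma bonds replacing one pi bond should make the step run downhill. The forecaster expected the three-membered ring to take back part of that gain.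

Now you need a common footing for the numbers. Energies are given in electronic energy at ωB97M-V/def2-TZVP//B3LYP-D3(BJ)/def2-SVP in the gas phase, unless something else is named, and a barrier is counted from the separated molecules. So how high is the step? The calculation gives a 3.6 kcal/mol barrier in electronic energy above the separated molecules at ωB97M-V/def2-TZVP//B3LYP-D3(BJ)/def2-SVP in the gas phase. The blind forecast of 12.0 kcal/mol for the barrier in electronic energy above the separated molecules at ωB97M-V/def2-TZVP//B3LYP-D3(BJ)/def2-SVP in the gas phase was 8.4 kcal/mol too high.

But which barrier do you mean? Bring in the zero-point energy and you read a 4.3 kcal/mol barrier in electronic energy with zero-point energy above the separated molecules at ωB97M-V/def2-TZVP//B3LYP-D3(BJ)/def2-SVP in the gas phase. Enthalpy comes next, with a 4.1 kcal/mol barrier in enthalpy above the separated molecules at ωB97M-V/def2-TZVP//B3LYP-D3(BJ)/def2-SVP in the gas phase. The free energy brings a 14.8 kcal/mol barrier in free energy (harmonic, 1 atm) above the separated molecules at ωB97M-V/def2-TZVP//B3LYP-D3(BJ)/def2-SVP in the gas phase. You can see that step on the geometry level as well: going from electronic energy to free energy (harmonic, 1 atm) at B3LYP-D3(BJ)/def2-SVP in the gas phase raises the barrier, counted from the separated molecules, by 11.2 kcal/mol. Treat the low modes after Grimme and you find a 15.6 kcal/mol barrier in free energy (low modes after Grimme, 1 atm) above the separated molecules at ωB97M-V/def2-TZVP//B3LYP-D3(BJ)/def2-SVP in the gas phase.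

What is a standard state? For dissolved molecules, it is the agreed concentration at which each species is counted in the free energy. Switch to that footing and the harmonic treatment gives a 12.9 kcal/mol barrier in free energy (harmonic, 1 M) above the separated molecules at ωB97M-V/def2-TZVP//B3LYP-D3(BJ)/def2-SVP in the gas phase. Keep that footing with the Grimme treatment and you have a 13.7 kcal/mol barrier in free energy (low modes after Grimme, 1 M) above the separated molecules at ωB97M-V/def2-TZVP//B3LYP-D3(BJ)/def2-SVP in the gas phase.

And where does the step lead? The path ends with a -64.1 kcal/mol reaction energy in electronic energy between the minima at the two ends of the path at ωB97M-V/def2-TZVP//B3LYP-D3(BJ)/def2-SVP in the gas phase. The calculation also has a -67.3 kcal/mol reaction energy in electronic energy between the minima at the two ends of the path at B3LYP-D3(BJ)/def2-SVP in the gas phase. The same step shows a -67.2 kcal/mol reaction energy in electronic energy between the separate, relaxed molecules of the two sides at ωB97M-V/def2-TZVP//B3LYP-D3(BJ)/def2-SVP in the gas phase. The blind forecast of -30.0 kcal/mol for the reaction energy in electronic energy between the separate, relaxed molecules of the two sides at ωB97M-V/def2-TZVP//B3LYP-D3(BJ)/def2-SVP in the gas phase was 37.2 kcal/mol too high.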